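The bonds to be made in `[CH2:8]=[NH+:2][CH2-:3].COc1cccc([C:5]#[CH:6])c1>>COc1cccc([C:5]2=[CH:6][CH2:8][NH:2][CH2:3]2)c1` are C8-C6 and C3-C5. As drawn, from left to right, this step is a 1,3-dipolar cycloaddition of an azomethine ylide to an alkyne. On the left stand two molecules. The azomethine ylide is a chain of three heavy atoms: C8 is a methylene end joined to N2 by a double bond, N2 carries one hydrogen and a positive formal charge, and C3 is a methylene end with a negative formal charge, joined to N2 by a single bond. The alkyne is a benzene ring that carries a methoxy group and, meta to it, an ethynyl group: C5 is bonded to the benzene ring, C6 carries one hydrogen, and a triple bond joins the two. On the right stands one neutral molecule. C8-C6 and C3-C5 close its five-membered ring, which runs C5, C6, C8, N2, C3 and back to C5. The drawing shows no bond gone entirely. C8-N2 drops to a single bond, and C6-C5 drops to a double bond, the one double bond of the new ring. N2 is now an uncharged ring nitrogen bearing its hydrogen, and C8 and C3 are ring methylene groups on either side of it. Electronic energies in the gas phase are used throughout; each reaction energy is taken between the separate, relaxed molecules of the two sides; one set of geometries, optimised at B3LYP-D3(BJ)/def2-SVP, serves both levels. At B3LYP-D3(BJ)/def2-SVP this step's reaction energy is -83.1 kcal/mol; at B3LYP-D3(BJ)/def2-TZVP it is -77.5 kcal/mol: the reaction energy shifts by +5.6 kcal/mol. Over 482 counted steps of this class, the shift has a median of +7.2 kcal/mol, eight of ten from +5.8 kcal/mol to +8.2 kcal/mol; among those counted, this step lies under that span. For a further step in this class, its reaction energy at B3LYP-D3(BJ)/def2-SVP plus 7.2 kcal/mol stands for the one at B3LYP-D3(BJ)/def2-TZVP; the margin is 1.4 kcal/mol, that span's farthest reach from its median; what the margin covers is the shift's spread among the counted steps, not the error of either level. Worked on this step, -83.1 kcal/mol plus 7.2 kcal/mol makes -75.9 kcal/mol; the value computed at B3LYP-D3(BJ)/def2-TZVP is -77.5 kcal/mol, a gap of 1.6 kcal/mol, outside the margin.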